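At the reactant end of the path, with every bond as drawn on the left of `CCCc1cc(C)[c:9]([N:8]=[N+:1]=[N-:4])[n:3]c1>>CCCc1cc(C)[c:9]2[n:3](c1)[n:4][n:1][n:8]2`, the molecule is a six-membered ring with one ring nitrogen, N3, and an azide group on the neighbouring ring carbon, C9. The step drawn here, read from left to right, is an azide-tetrazole ring closure.

This discussion concerns one step of one molecule, read along one computed path. In the reactant, the chain on C9 runs N8, N1, N4: N8 is bonded to C9, N1 stands in the middle with a formal positive charge, and N4 is the terminal atom with a formal negative charge. N3 is bonded to C9 and to one further ring carbon, and it has no bond to the chain. A methyl group stands on the other ring carbon next to C9. A propyl group stands on the ring carbon separated from N3 by one further ring carbon. Both groups keep their places on the right of the drawing.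

The product is drawn with N3-N4 as the one new bond, and no bond breaks. That bond closes a five-membered ring of C9, N3, N4, N1 and N8, which shares the atoms C9 and N3 with the six-membered ring. N3 is then bonded to three atoms, and the chain atoms carry no formal charges. C9-N8 and N1-N4 are both bonds of that ring in the product. The drawing settles which atoms end up joined; it leaves the energies open, and those have to come from the calculation.

Unless something else is named, barriers are counted from the minimum at the reactant end of the path and given in electronic energy, in the gas phase, at B3LYP-D3(BJ)/def2-SVP. Bond orders are Wiberg bond orders in the IAO basis and charges are IAO charges. Along N3-N4, at 1% of the stretch of the path in which the bonds change, the electronic energy at B3LYP-D3(BJ)/def2-SVP in the gas phase is 13.4 kcal/mol above the minimum at the reactant end of the path, with N3-N4 at 2.47 Å (bond order 0.09).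

Where does the transition state lie? 46% of the stretch of the path in which the bonds change lies before the transition state. How far has the forming bond come there? Early or late is judged here by the bond order: the forming bond has come 36% of its way at the transition state (early under 40%, late over 60%), which makes it early; the place on the way, in per cent of the stretch, is a second measure. How high is the barrier? The calculation gives a barrier of 19.6 kcal/mol at B3LYP-D3(BJ)/def2-SVP in the gas phase, in electronic energy, above the minimum at the reactant end of the path. Beside it stands a barrier of 19.2 kcal/mol at ωB97M-V/def2-TZVP//B3LYP-D3(BJ)/def2-SVP in the gas phase, in electronic energy, above the minimum at the reactant end of the path. The path has a single stage.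

Where along the stretch does the change in N3-N4 reach its midpoint? N3-N4 is half changed at 60% of the stretch of the path in which the bonds change.

Turning again to N3 and N4, at 100% of the stretch of the path in which the bonds change, the electronic energy at B3LYP-D3(BJ)/def2-SVP in the gas phase is 3.4 kcal/mol above the minimum at the reactant end of the path, with N3-N4 at 1.42 Å (bond order 1.12). From the point at 100% of that stretch the energy has 3.8 kcal/mol yet to fall to the minimum at the product end of the path. The computed step has a reaction energy of -0.4 kcal/mol at B3LYP-D3(BJ)/def2-SVP in the gas phase, in electronic energy, between the minima at the two ends of the path.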